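Bonds to make in `COC(=O)[C:7](S(C)(=O)=O)=[N+:1]=[N-:9].FC(F)[C:3]#[CH:6]>>COC(=O)[C@@:7]1(S(C)(=O)=O)[N:1]=[N:9][CH:6]=[C:3]1C(F)F`: C7-C3 and N9-C6. The step drawn here, read from left to right, is a 1,3-dipolar cycloaddition of a diazo compound to an alkyne. The diazo partner is `COC(=O)[C:7](S(C)(=O)=O)=[N+:1]=[N-:9]`. Its C7 carries a methyl ester group and a methylsulfonyl group and is double-bonded to N1; N1 holds the formal plus charge and is double-bonded to the end nitrogen N9, which holds the formal minus charge. The alkyne is `FC(F)[C:3]#[CH:6]`, a terminal one: C6 carries the hydrogen, C3 carries the difluoromethyl group. Note the pairing: C7-C3 joins the diazo carbon to the substituted alkyne carbon, and N9-C6 joins the end nitrogen to the alkyne carbon with the hydrogen. The product is `COC(=O)[C@@:7]1(S(C)(=O)=O)[N:1]=[N:9][CH:6]=[C:3]1C(F)F`, with a five-membered ring drawn in the order C7, N1, N9, C6, C3. Neither formal charge is left in it. C7-N1 drops to a single bond. C3-C6, a triple bond in the alkyne, is drawn double in the product. A double bond joins N1 to N9 in the ring. C7 ends up as a ring carbon with four different neighbours, namely the ester carbon, the sulfur, N1 and C3, and the product is drawn with one defined configuration at that centre. Nothing was optimised in a solvent model: the gas-phase geometries are kept, and the energy in such a model is computed on them as they are; barriers are told in electronic energy, at B3LYP-D3(BJ)/def2-SVP; every barrier is taken from the separated molecules. For this step a barrier of 9.7 kcal/mol in the gas phase stands beside one of 11.5 kcal/mol in a conductor-like polarizable continuum model of toluene; that makes a shift of +1.8 kcal/mol. Taking the 739 counted steps of the class together, the shift of the barrier has +1.0 kcal/mol as its median and +0.1 kcal/mol to +1.7 kcal/mol as the span of eight in ten; this step is one of the counted; it lies above that span. When a further step of the class is taken up, the barrier in the conductor-like model of toluene is estimated as the one in the gas phase plus 1.0 kcal/mol; the margin that goes with the estimate is 0.9 kcal/mol, the span's greatest distance from the median; that margin is on the change of medium alone; more than half of the median shift is margin here (0.9 kcal/mol of 1.0 kcal/mol): the direction carries to a further step, the size much less so. This step's barrier by the rule is 9.7 kcal/mol plus 1.0 kcal/mol, which is 10.7 kcal/mol, while the conductor-like model of toluene gives 11.5 kcal/mol; the gap, 0.8 kcal/mol, lies inside the margin; without the 1.0 kcal/mol of the rule the gap is 1.8 kcal/mol; the margin goes by the span's longer side, so a step past the end that lies nearer the median may still be inside it. With the geometries unchanged, a better level, ωB97M-V/def2-TZVP, gives this step a gas-phase barrier of 17.6 kcal/mol.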